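In the diazo compound `CC(=O)[CH:2]=[N+:3]=[N-:1]`, C2 carries an acetyl group and one hydrogen and is bonded to N3, which bears the formal positive charge; the terminal N1 bears the formal negative charge. In the alkene `CCS[CH:6]=[CH2:4]`, C6 carries an ethylthio group, and C4 is a methylene end. The two combine to `CCS[C@@H:6]1[C@@H:2](C(C)=O)[N:3]=[N:1][CH2:4]1`. The step drawn here, read from left to right, is a 1,3-dipolar cycloaddition of a diazo compound to an alkene. Two bonds form, C2-C6 and N1-C4, while C6-C4 drops to a single bond and C2-N3 drops to a single bond. The product holds a ring of five atoms, C2, N3, N1, C4 and C6, with the acetyl group on C2 and the ethylthio group on C6.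

The saddle point and the minima on both sides were optimised at B3LYP-D3(BJ)/def2-SVP in the gas phase. At the saddle point the reacting atoms form a ring of five atoms, and the acetyl group is s-trans: the oxygen of this non-reacting carbonyl group lies on the side of its bond to C2 away from the double bond C2-N3. Every other level below is a single point on those structures. How high is the barrier at the level of the optimisation, what do the other levels give, and by how much does each differ from it?

What follows is electronic energy at B3LYP-D3(BJ)/def2-SVP in the gas phase, with each barrier counted from the separated molecules, wherever nothing else is named. The calculation finds for this step a 14.1 kcal/mol barrier above the separated molecules, in electronic energy at B3LYP-D3(BJ)/def2-SVP in the gas phase. The first single point returns a 23.3 kcal/mol barrier above the separated molecules, in electronic energy at B3LYP/def2-SVP//B3LYP-D3(BJ)/def2-SVP in the gas phase. A further functional enters with a 16.1 kcal/mol barrier above the separated molecules, in electronic energy at M06-2X/6-31G(d)//B3LYP-D3(BJ)/def2-SVP in the gas phase. The same functional on another basis set yields an 18.0 kcal/mol barrier above the separated molecules, in electronic energy at M06-2X/6-311+G(d,p)//B3LYP-D3(BJ)/def2-SVP in the gas phase. The closing single point delivers a 21.5 kcal/mol barrier above the separated molecules, in electronic energy at ωB97X-D/def2-TZVP//B3LYP-D3(BJ)/def2-SVP in the gas phase.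

What of the overall change from the two molecules to the ring? The optimisation level assigns the step a reaction energy of -26.9 kcal/mol between the separate, relaxed molecules of the two sides, in electronic energy at B3LYP-D3(BJ)/def2-SVP in the gas phase. The first single point assigns it a reaction energy of -19.2 kcal/mol between the separate, relaxed molecules of the two sides, in electronic energy at B3LYP/def2-SVP//B3LYP-D3(BJ)/def2-SVP in the gas phase. Next stands a reaction energy of -35.9 kcal/mol between the separate, relaxed molecules of the two sides, in electronic energy at M06-2X/6-31G(d)//B3LYP-D3(BJ)/def2-SVP in the gas phase. The other basis set gives a reaction energy of -31.6 kcal/mol between the separate, relaxed molecules of the two sides, in electronic energy at M06-2X/6-311+G(d,p)//B3LYP-D3(BJ)/def2-SVP in the gas phase. The closing single point returns a reaction energy of -29.0 kcal/mol between the separate, relaxed molecules of the two sides, in electronic energy at ωB97X-D/def2-TZVP//B3LYP-D3(BJ)/def2-SVP in the gas phase.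

Each barrier can now be set beside the one from the level of the optimisation, in the same sequence of levels. Going from B3LYP-D3(BJ)/def2-SVP to B3LYP/def2-SVP//B3LYP-D3(BJ)/def2-SVP, in electronic energy in the gas phase, raises the barrier, counted from the separated molecules, by 9.2 kcal/mol. Going from B3LYP-D3(BJ)/def2-SVP to M06-2X/6-31G(d)//B3LYP-D3(BJ)/def2-SVP, in electronic energy in the gas phase, raises the barrier, counted from the separated molecules, by 2.0 kcal/mol. Going from B3LYP-D3(BJ)/def2-SVP to M06-2X/6-311+G(d,p)//B3LYP-D3(BJ)/def2-SVP, in electronic energy in the gas phase, raises the barrier, counted from the separated molecules, by 3.9 kcal/mol. Going from B3LYP-D3(BJ)/def2-SVP to ωB97X-D/def2-TZVP//B3LYP-D3(BJ)/def2-SVP, in electronic energy in the gas phase, raises the barrier, counted from the separated molecules, by 7.4 kcal/mol.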